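Look at the reactant, `N[C:6](C(=O)O)([C-:2]=[NH2+:9])[CH3:8]`, the way the forecaster did. The forecaster thought of C2, drawn with a negative charge beside the positively charged N9, as a carbene carbon supported by its amino neighbour. What has to happen from there can be read off the drawing. The methyl carbon C8 sits on the quaternary carbon C6, next to an amino group and a carboxylic acid group. In the product, `N/[C:6](C(=O)O)=[C:2](\[NH2:9])[CH3:8]`, that methyl group stands on C2. So C8-C6 breaks and C8-C2 forms, and the three carbons make a ring of three atoms while the methyl group is under way.

How hard should that be? The forecaster reasoned that the nitrogen on C2 would make this carbon a reluctant taker of the methyl group. It thought that the amino group on C6 could help as the methyl group leaves, and it thought that the acid group would pull the other way. The forecaster judged methyl to be a poor migrating group as well. From all this it expected a climb that is demanding yet still passable.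

And the geometry? The forecaster pictured C8 bridging C2 and C6, with both contacts expected to be stretched beyond an ordinary single bond. It guessed that C8-C2 would be somewhat the longer of the two. The forecaster expected a strong release of energy, but it reasoned that a true bridge would still be needed. It therefore guessed a central transition state.

Now to the calculation, geometry to begin with. The starting structure has C8-C6 at 1.54 Å at the reactant end of the path. At the saddle point the calculation gives C8-C2 at 1.97 Å and C8-C6 at 2.01 Å at the transition state, and the structure has a single imaginary frequency of 550i cm-1. On the course of the migration, along the path the bonds change in one stage.

How far have the bonds come? A word on the measures: the bond orders are of Wiberg's kind, in the IAO basis and the charges are IAO charges, at B3LYP-D3(BJ)/def2-SVP. The calculation gives a bond order of 0.44 for C8-C2 at the transition state and a bond order of 0.43 for C8-C6. By this count, on average the two forming and breaking bonds stand at 49% of their change in bond order. The two neighbouring bonds take part as well, and the calculation finds a bond order of 1.33 for C2-N9 and a bond order of 1.26 for C2-C6.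

What does the climb cost? You need the convention here: unless something else is named, an energy here is an electronic energy at ωB97M-V/def2-TZVP on geometries from B3LYP-D3(BJ)/def2-SVP in the gas phase, and a barrier is counted from the minimum at the reactant end of the path. The calculation gives a barrier of 39.4 kcal/mol in electronic energy above the minimum at the reactant end of the path at ωB97M-V/def2-TZVP//B3LYP-D3(BJ)/def2-SVP in the gas phase. For the whole step it gives a reaction energy of -37.3 kcal/mol in electronic energy between the minima at the two ends of the path at ωB97M-V/def2-TZVP//B3LYP-D3(BJ)/def2-SVP in the gas phase.

That leaves the guesses, one at a time. On the place of the saddle point, the blind forecast that the transition state would be central holds: the saddle point is central. On the new bond, the blind forecast of 2.05 Å for C8-C2 at the transition state came out 0.08 Å too long, which counts as a hit. On the old bond, the forecast of 1.95 Å for C8-C6 came out 0.06 Å too short, which counts as a hit. On the height of the climb, the blind forecast of 25.0 kcal/mol for the barrier in electronic energy above the minimum at the reactant end of the path at ωB97M-V/def2-TZVP//B3LYP-D3(BJ)/def2-SVP in the gas phase came out 14.4 kcal/mol too low.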